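How far along its path does the saddle point of this step lie, and where does that stand among the steps of its class?

The ketone `C[C:9]1=[C:4](c2c(F)c(F)c(F)c(F)c2F)[C@@H:1]2CC[C@H:5]1[C:8]2=[O:6]` carries a methyl group on C9 and a pentafluorophenyl group on C4, the two ends of the drawn double bond C4-C9. Neither C4 nor C9 bears a hydrogen. The pentafluorophenyl ring is joined to C4 through its one carbon without fluorine, and the other five ring carbons each bear a fluorine atom. C1 stands next to C4, and C5 stands next to C9. Each of these two atoms bears one hydrogen and one ring methylene group, and the two methylene groups are bonded to each other. C8 is the carbonyl carbon, double-bonded to O6 and joined to C1 and to C5. It bears no hydrogen, and it spans the six-membered ring made up of C1, C4, C9, C5 and the two methylene groups.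

The right side of the drawing holds the diene `C[C:9]1=[CH:5]CC[CH:1]=[C:4]1c1c(F)c(F)c(F)c(F)c1F` and carbon monoxide, `[C-:8]#[O+:6]`.

The step drawn here, read from left to right, is a cheletropic loss of carbon monoxide from a cyclic ketone to a diene.

Reading from left to right, C1-C8 breaks and C5-C8 breaks, so C8 leaves the ring with O6 still attached. Those are the two bonds that break, and no new bond forms between atoms that stand apart in the ketone. C1-C4 rises to a double bond and C9-C5 rises to a double bond, while C4-C9 drops to a single bond. C8-O6 is a double bond in the ketone and is drawn as a triple bond in the carbon monoxide. The six-membered ring stays whole. The methyl group stays on C9, the pentafluorophenyl group stays on C4, and C1 and C5 each keep their hydrogen. The two methylene groups are untouched. C1-C8 has the pentafluorophenyl-bearing C4 next to it, and C5-C8 has the methyl-bearing C9 next to it, so the two breaking bonds are not alike as drawn.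

A bond's progress is the share made of its change in Wiberg bond order from end to end of the path; the energies, electronic, in the gas phase, at B3LYP-D3(BJ)/def2-SVP, count from the minimum at the reactant end of the path. 37.3 kcal/mol up to the saddle point, +10.3 kcal/mol from end to end of the path. The saddle point in numbers: C1-C8 2.12 Å (bond order 0.39) and C5-C8 2.11 Å (bond order 0.39). There the two breaking bonds have come 58% of their way on the mean; in its class, 333 steps computed alike, the median is 58% and eight of ten lie between 56% and 60%: this step lies inside that span. Cut in two at their median reaction energy, +28.4 kcal/mol, these steps stand so: the less uphill half has its saddle points at a median of 57%, the other half at 58%: within a point of each other: in this class the two halves do not part; this step is of the less uphill half. Its class beside two others computed alike, in the order of their median reaction energies; each gives that median and the median of how far the bonds have come at the saddle points: a retro-Diels-Alder loss of dinitrogen from a 3,6-dihydropyridazine to a diene, 274 steps: -31.5 kcal/mol, 38%; a 1,3-dipolar cycloaddition of a diazo compound to an alkene, 657 steps: -23.3 kcal/mol, 34%; this step's class, 333 steps: +28.4 kcal/mol, 58%. On a next step of this step's class allow for 2 points to either side of the class's median: eight of ten or more of its steps lie within that. At the more reliable ωB97M-V/def2-TZVP the median reaction energy for the 1,3-dipolar cycloaddition of a diazo compound to an alkene would be about -31 kcal/mol in place of -23.3 kcal/mol.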